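Which groups sit on the five-membered ring on the left of `CCOC(=O)[C:4]1=[C:9](C)[C:5](=[O:6])[C:1](=[O:10])[O:3]1>>CCOC(=O)[C:4]([C:9](C)=[C:5]=[O:6])=[O:3].[C-:1]#[O+:10]`? C4 carries an ethyl ester group and C9 a methyl group, while C1 and C5 are neighbouring carbonyl carbons, with O10 on C1 and O6 on C5.

The step drawn here, read from left to right, is a loss of carbon monoxide from a furan-2,3-dione to an alpha-oxoketene.

What stands on the right? Two separate molecules: the open chain `CCOC(=O)[C:4](=[O:3])[C:9](C)=[C:5]=[O:6]` and `[C-:1]#[O+:10]`, which is made up of C1 and O10. Which bonds are gone? Two bonds break: O3-C1, the link from the ring oxygen to its carbonyl carbon, and C1-C5, the link between the two carbonyl carbons. Does any bond join two atoms that were apart on the left? None does: each bonded pair on the right is a bonded pair on the left as well. What changes in the chain? O3-C4 rises to a double bond, which makes C4 a ketone carbon next to the ester group. C5-C9 rises to a double bond and C9-C4 drops to a single bond. C5 now has double bonds to both C9 and O6. And the departing pair? C1-O10, drawn double in the ring, is drawn triple on the right, with a formal negative charge on C1 and a formal positive charge on O10.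

Only the level of the energy changes: the geometries are those of B3LYP-D3(BJ)/def2-SVP; the energies are electronic, in the gas phase; each reaction energy is taken between the separate, relaxed molecules of the two sides. From B3LYP-D3(BJ)/def2-SVP to B3LYP-D3(BJ)/def2-TZVP this step's reaction energy goes from 18.8 kcal/mol to 11.5 kcal/mol; that is a shift of -7.3 kcal/mol. Within the class, over 350 counted steps, the median shift is -6.6 kcal/mol and eight of ten fall between -7.7 kcal/mol and -6.1 kcal/mol; among those counted, this step lies inside that span. For a further step in this class, the reaction energy at B3LYP-D3(BJ)/def2-TZVP is estimated as the one at B3LYP-D3(BJ)/def2-SVP less 6.6 kcal/mol, give or take 1.1 kcal/mol, as far as that span reaches from the median; that margin is on the change of level alone. On this step: 18.8 kcal/mol less 6.6 kcal/mol gives 12.2 kcal/mol, where B3LYP-D3(BJ)/def2-TZVP gives 11.5 kcal/mol; the difference, 0.7 kcal/mol, is inside the margin.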